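In `O=[S@@:6]1[O:9][CH2:2][CH:7]=[CH:1][C@H:3]1c1ccccc1F>>O=[S:6]=[O:9].Fc1ccccc1/[CH:3]=[CH:1]/[CH:7]=[CH2:2]`, a phenyl ring with fluorine ortho to its point of attachment sits on C3, which also bears one hydrogen and is bonded directly to S6. S6 carries an exocyclic oxo oxygen beside its ring bond to O9, and O9 is joined to the methylene carbon C2. The six-membered ring runs S6, O9, C2, C7, C1, C3, with a double bond between C7 and C1, each of which bears one hydrogen. As drawn, from left to right, this step is a retro-hetero-Diels-Alder loss of sulfur dioxide from a sultine to a diene. Two ring bonds break: C3-S6 and C2-O9. Sulfur keeps both its oxygens, as O9-S6 rises to a double bond. In the carbon chain, C3-C1 rises to a double bond, C7-C2 rises to a double bond, and C1-C7 drops to a single bond. The new C3-C1 double bond is drawn trans, with the fluorinated aryl group on C3, and C2 is now a terminal methylene. In this class one molecule passes through the saddle point; its barriers here are measured from the reactant at its lowest located minimum, at B3LYP-D3(BJ)/def2-SVP, gas phase, on that level's own geometries and harmonic frequencies. The energy that vibrations keep at absolute zero, the zero-point energy, differs between starting point and saddle point: that difference is added to the electronic barrier. The electronic barrier of this step, 18.3 kcal/mol, becomes 16.6 kcal/mol with zero-point energy: the correction amounts to -1.7 kcal/mol. In the 324 steps counted for this class the median correction is -1.7 kcal/mol, four in five from -1.9 kcal/mol to -1.5 kcal/mol; this step's correction lies inside that range. For a further step of the class: its electronic barrier less 1.7 kcal/mol, margin 0.2 kcal/mol: enough in at least four of five counted steps. Applied here the rule yields 16.6 kcal/mol, the calculation 16.6 kcal/mol; that leaves 0.0 kcal/mol, which is inside the margin.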